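Look at the reaction as drawn, and ask which groups sit on or next to the reacting atoms: `Cl[C:1]#[N+:3][O-:4].COC(=O)C1=CC(=O)[CH:2]=[CH:9]C1=O>>COC(=O)C1=CC(=O)[C@H:2]2[O:4][N:3]=[C:1](Cl)[C@H:9]2C1=O`. As drawn, from left to right, this step is a 1,3-dipolar cycloaddition of a nitrile oxide to an alkene.

What does the chlorine-bearing molecule carry? Its chain runs from the chlorine through C1 and N3 to O4. C1 bears that chlorine and is triple-bonded to N3; N3 has the formal positive charge and O4 the formal negative one. And the other molecule? It is a quinone: a six-membered carbon ring with two ring carbonyl groups and a methyl ester group on one ring carbon.

That ring has two carbon-carbon double bonds. Which one reacts? It is C9-C2, where each end bears one hydrogen and is bonded to a ring carbonyl carbon. The carbonyl carbon beside C9 is also bonded to the ring carbon that holds the ester group. The carbonyl carbon beside C2 is bonded to the ring carbon that holds a hydrogen. The double bond that includes the ester-bearing carbon stands unchanged in the product.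

What changes, then? Two bonds form: C1-C9 joins the carbon of the chain to the alkene end on the ester side, and O4-C2 joins the oxygen to the other end. C9-C2 drops to a single bond, and C1-N3 goes from triple to double as drawn.

The product has a new ring through O4, N3, C1, C9 and C2, which shares C9-C2 with the six-membered ring. C1 still bears its chlorine, and neither N3 nor O4 carries a formal charge.

On geometries from B3LYP-D3(BJ)/def2-SVP throughout: electronic energies in the gas phase, with barriers from the complex of the two partners. From the separated molecules this step's barrier at B3LYP-D3(BJ)/def2-SVP reads 0.3 kcal/mol; they first bind to a complex 9.6 kcal/mol below them, and from that complex the barriers here are counted. Keep basis-set superposition in mind: with a double-zeta basis, partners that sit close use each other's basis functions, so the complex and the saddle point both come out a few kcal/mol too low relative to the separated molecules. Between B3LYP-D3(BJ)/def2-SVP and B3LYP-D3(BJ)/def2-TZVP this step's barrier moves by +0.1 kcal/mol: from 9.9 kcal/mol to 10.0 kcal/mol. Over 1,474 steps of the class, computed alike, that change has a median of +0.7 kcal/mol; its middle eight tenths run from +0.1 kcal/mol to +1.2 kcal/mol: this step lies at the lower edge of that span. A next step of this class computed alike: its barrier at B3LYP-D3(BJ)/def2-SVP plus the class's median, give or take 0.6 kcal/mol, is what to expect at B3LYP-D3(BJ)/def2-TZVP: it held in eight of ten or more of these steps. For this step too the sum came within the allowance: 10.6 kcal/mol, 0.6 kcal/mol from its barrier at B3LYP-D3(BJ)/def2-TZVP; with nothing added the two barriers lie 0.1 kcal/mol apart; this step is one of the 1,474 steps counted.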